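`COC[NH2+:6][BH3-:1].C1CC[C:2](=[O:3])C1`

What does exchanging the methoxymethyl group on N6 for a cyclopropyl group do to the barrier of the double hydrogen transfer to cyclopentanone?

The methoxymethyl member is drawn as `COC[NH2+:6][BH3-:1].C1CC[C:2](=[O:3])C1>>COC[NH:6][BH2:1].C1CC[CH:2]([OH:3])C1`. The cyclopropyl member starts from `C1CC1[NH2+:6][BH3-:1]` and meets the same ketone, `[O:3]=[C:2]1CCCC1`. In both, N6 carries H6, B1 and the varied group, B1 carries H1, and C2 and O3 form the carbonyl group of the ketone. Two bonds form, H6-O3 and H1-C2, and two break, H6-N6 and B1-H1. The ketone ends as the alcohol `[OH:3][CH:2]1CCCC1`, with the former H1 on C2 and the former H6 on O3, and the boron-nitrogen fragment ends as `BNCOC` or `BNC1CC1`.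

The varied group stands on N6, an atom whose bond to H6 breaks, and next to B1, whose bond to H1 breaks. The methoxymethyl group holds an ether oxygen one carbon away from the nitrogen. The cyclopropyl group is bonded through a ring carbon.

The forecaster reasoned that hydride delivery from boron to carbon would be the demanding part of the transfer. It reasoned that a group draining electron density from nitrogen would raise the barrier, because the boron-hydrogen bond would become a poorer hydride source. The forecaster judged that the ether oxygen would withdraw through the methylene and that the nitrogen-hydrogen bond could lean toward it in the reactant. Both effects were expected to push the barrier up. The cyclopropyl group was expected to attract electrons more weakly and to offer no competing acceptor. The forecaster expected the cyclopropyl member to have the lower barrier and gave a figure for the gap.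

What follows is electronic energy at ωB97M-V/def2-TZVP on geometries from B3LYP-D3(BJ)/def2-SVP in the gas phase wherever nothing else is named, with each barrier counted from the separated molecules. On the direction of the effect: the blind forecast that the cyclopropyl member would have the lower barrier holds: the barrier in electronic energy above the separated molecules at ωB97M-V/def2-TZVP//B3LYP-D3(BJ)/def2-SVP in the gas phase for the cyclopropyl member, 7.7 kcal/mol, is lower than that for the methoxymethyl member, 8.9 kcal/mol. In the calculation, the barrier in electronic energy above the separated molecules at ωB97M-V/def2-TZVP//B3LYP-D3(BJ)/def2-SVP in the gas phase of the cyclopropyl member lies 1.2 kcal/mol below that of the methoxymethyl member. The blind forecast of 1.5 kcal/mol for the gap by which the cyclopropyl member would lie below the other, both barriers taken in electronic energy above the separated molecules at ωB97M-V/def2-TZVP//B3LYP-D3(BJ)/def2-SVP in the gas phase, came out 0.3 kcal/mol too large, which counts as a hit.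

Now the two transition states, bond by bond. Bond orders are Wiberg bond orders in the IAO basis, at B3LYP-D3(BJ)/def2-SVP. The group stands on N6. The bonds to ask about next are H6-N6 and H6-O3, the two bonds of the hydrogen that leaves that atom. At the transition state of the methoxymethyl member, H6-O3 and H6-N6 are about equally far along, and H6-O3 and H6-N6 are about equally far along at the transition state of the cyclopropyl member. Then come B1-H1 and H1-C2, the two bonds of the hydrogen that leaves boron. B1-H1 and H1-C2 are about equally far along at the transition state of the methoxymethyl member, and at the transition state of the cyclopropyl member, B1-H1 and H1-C2 are about equally far along. Across the two hydrogens, at the transition state of the methoxymethyl member, H6-N6 is less advanced than B1-H1.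

Setting the members side by side, the two members are about the same in the mean share of their change in bond order that the four forming and breaking bonds have made, the share of its change in bond order that H6-O3 has made, the share of its change in bond order that H1-C2 has made, the share of its change in bond order that H6-N6 has made, the share of its change in bond order that B1-H1 has made and the synchronicity, all at the transition state. As for the place of the saddle point on the path, the transition state is central in both members.

At the end of the step, the reaction energy in electronic energy between the separate, relaxed molecules of the two sides at ωB97M-V/def2-TZVP//B3LYP-D3(BJ)/def2-SVP in the gas phase for the methoxymethyl member, -15.8 kcal/mol, and that for the cyclopropyl member, -15.5 kcal/mol, are about the same. Last comes the barrier at the level of the geometries: the barrier in electronic energy above the separated molecules at B3LYP-D3(BJ)/def2-SVP in the gas phase for the methoxymethyl member, 1.9 kcal/mol, and that for the cyclopropyl member, 1.2 kcal/mol, are about the same.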